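The one bond that has to be made in `FC(F)(F)c1ccc([C:3]#[N+:7][N-:6][C:5](C2CC2)=[O:2])cc1>>FC(F)(F)c1ccc(-[c:3]2[o:2][c:5](C3CC3)[n:6][n:7]2)cc1` is C3-O2. The step drawn here, read from left to right, is a ring closure of an N-acyl nitrile imine to a 1,3,4-oxadiazole. The product carries a five-membered ring of two carbons, two nitrogens and one oxygen. C3 bears the aromatic ring with its trifluoromethyl group, and C5 bears the cyclopropyl group. Every bond of the reactant stays in place, yet the bonding has to shift along the chain. In a drawing of the product with localised double bonds, C3-N7 goes from triple to double, C5-O2 drops to a single bond and N6-C5 rises to a double bond. The formal charges on N7 and N6 disappear as well.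

What has to be known? How close must O2 come to C3 at the saddle point? How much of the new bond exists there, and where do the other bonds stand? Then, how high is the climb, and where does the step end?

The charges are IAO charges and the bond orders are of Wiberg's kind, in the IAO basis, at B3LYP-D3(BJ)/def2-SVP. The optimised saddle point has a single imaginary frequency of 194i cm-1. Its new contact stands at C3-O2 at 2.31 Å at the transition state, to be set beside C3-O2 at 1.37 Å at the product end of the path. How far has that bond come? C3-O2 has made 16% of its change in bond order at the transition state. The neighbouring bonds stand at C3-N7 with a bond order of 2.19, N6-C5 with a bond order of 1.17 and C5-O2 with a bond order of 1.63. The saddle point is early, and the path has a single stage.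

What happens to the charges at the two ends of the new bond on the way to this point? The oxygen carries -0.47 e on O2 at the reactant end of the path and then -0.46 e on O2 at the transition state. The carbon carries 0.09 e on C3 at the reactant end of the path and then 0.18 e on C3 at the transition state.

What does reaching the saddle point cost? Energies are given in electronic energy at ωB97M-V/def2-TZVP//B3LYP-D3(BJ)/def2-SVP in the gas phase and a barrier is counted from the minimum at the reactant end of the path, unless something else is named. The calculation gives a 4.6 kcal/mol barrier above the minimum at the reactant end of the path, in electronic energy at ωB97M-V/def2-TZVP//B3LYP-D3(BJ)/def2-SVP in the gas phase. Where does the step end? The ring stands complete with a reaction energy that comes to -41.6 kcal/mol between the minima at the two ends of the path, in electronic energy at ωB97M-V/def2-TZVP//B3LYP-D3(BJ)/def2-SVP in the gas phase.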